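The methoxycarbonyl member is `COC(=O)[CH:7]=[N+:9]=[N-:1].C[C:4](C)=[CH2:6]>>COC(=O)[C@@H:7]1[N:9]=[N:1][CH2:6][C:4]1(C)C` and the methyl member is `C[CH:7]=[N+:9]=[N-:1].C[C:4](C)=[CH2:6]>>C[C@@H:7]1[N:9]=[N:1][CH2:6][C:4]1(C)C`.

Taken from left to right as drawn, the one reaction is a 1,3-dipolar cycloaddition of a diazo compound to an alkene and so is the other.

The one change between the two structures is the group on C7: a methoxycarbonyl group in the methoxycarbonyl member, a methyl group in the methyl member. On the left-hand side of each reaction stand two separate molecules. One is the diazo compound, a chain of C7, N9 and N1 with a positive formal charge on N9 and a negative one on N1. The other is the alkene, with two methyl groups on C4 and a methylene end at C6. On the right-hand side stands one molecule, a five-membered ring of C7, N9, N1, C6 and C4, with both formal charges gone. Two bonds form, C7-C4 and N1-C6, and these are what the right-hand side has that the left-hand side lacks. C7-N9 drops to a single bond, and so does C4-C6. The changed group sits directly on an atom whose bonds change, on both sides of the reaction. On the left, C7 carries it at the end of the diazo chain; on the right, C7 is the ring carbon bonded to N9 and C4.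

Right-hand side less left-hand side, taken between the separate, relaxed molecules of the two sides: that is either member's reaction energy; which member has the lower, that is the more negative, reaction energy is said only for differences above 1.0 kcal/mol; structures are not part of the comparison: reactants and products are those of B3LYP-D3(BJ)/def2-SVP, and so are the harmonic frequencies; only the kind of energy changes; level and medium stay B3LYP-D3(BJ)/def2-SVP and the gas phase; in the free energies the temperature is 298.15 K and each molecule is an ideal gas at 1 atm; where two molecules become one, the free motion of two is traded for vibration in one, and the entropy so lost puts the reaction energy in free energy above the electronic one.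

The reaction energies in electronic energy are -24.2 kcal/mol (the methoxycarbonyl member) and -32.3 kcal/mol (the methyl member): a difference of 8.1 kcal/mol, and the methyl member lies lower.

In free energy, -6.1 kcal/mol is computed as the reaction energy of the methoxycarbonyl member, -13.3 kcal/mol as that of the methyl member; the difference comes to 7.2 kcal/mol, and the lower value belongs to the methyl member.

The difference, the methyl member's reaction energy less the methoxycarbonyl member's, is itself a reaction energy: that of a formal exchange, the methyl member's reaction run forwards and the methoxycarbonyl member's run backwards.

On going from electronic energy to free energy the reaction energy of the methoxycarbonyl member shifts by +18.1 kcal/mol, the one of the methyl member by +19.0 kcal/mol; the difference reads -8.1 kcal/mol in electronic energy and -7.2 kcal/mol in free energy and so changes by 0.9 kcal/mol.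

For 132 pairs from 150 reactions of the class, a pair's difference changes by a median of 0.4 kcal/mol, against 17.9 kcal/mol for a reaction energy alone, both as sizes; in eight pairs out of ten the change is 0.8 kcal/mol or less; 92 pairs can be ranked in electronic energy, and in free energy the ranking is unchanged in 81, reversed in none and lost, as too close, in 11; this pair is part of that count.

Given a further pair from this class, the difference in free energy can be put equal to the one in electronic energy, a rule that is off by 0.8 kcal/mol or less eight times out of ten; in 81 of the 92 ranked pairs the lower member stays the same; for a single reaction energy the median shift is 17.9 kcal/mol, two times the difference's 0.4 kcal/mol or more; the accuracy of the harmonic treatment is not what these counts test.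

For this pair the rule is off by 0.9 kcal/mol, a miss outside the 0.8 kcal/mol that covers eight pairs in ten; the methyl member stays the lower member, in electronic energy and in free energy.

How often such an estimate holds was counted on some computed cases of the class; for further cases it may hold less often.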